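`N#Cc1ccc([C:2]2=[CH:5][CH2:8][O:3][S@:6](=O)[CH2:7]2)cc1>>N#Cc1ccc([C:2]([CH:5]=[CH2:8])=[CH2:7])cc1.O=[S:6]=[O:3]`

`O=[S@@:6]1[CH2:7][CH:2]=[CH:5][CH2:8][O:3]1>>O=[S:6]=[O:3].[CH2:7]=[CH:2][CH:5]=[CH2:8]`

The two reactions shown share their class: either one, taken from left to right as drawn, is a retro-hetero-Diels-Alder loss of sulfur dioxide from a sultine to a diene.

The single change between the two structures is the group on C2: a 4-cyanophenyl ring in the 4-cyanophenyl member, a hydrogen atom in the hydrogen member. The left-hand side of each reaction holds one molecule, a six-membered ring of C2, C5, C8, O3, S6 and C7, in which C2 and C5 share the carbon-carbon double bond and S6 carries a second oxygen outside the ring. The right-hand side holds two molecules: an open-chain diene with the carbon sequence C7, C2, C5, C8, and sulfur dioxide, made up of S6, O3 and that second oxygen. Two bonds break, C7-S6 and C8-O3. No bond joins two atoms that are apart on the left-hand side. Among the bonds that remain, C7-C2 rises to a double bond, C5-C8 rises to a double bond, O3-S6 rises to a double bond, and C2-C5 drops to a single bond. In the 4-cyanophenyl member, the aryl ring stands directly on C2, an atom whose bonds change, and C2 is next to C7 and C5. On the right-hand side, the ring stands on C2 as an inner carbon of the diene. Its cyano group sits at the para position, away from the atoms whose bonds change. In the hydrogen member, the hydrogen atom occupies that place on C2 on each side.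

One definition serves both members: right-hand side less left-hand side, taken between the separate, relaxed molecules of the two sides; structures are not part of the comparison: reactants and products are the gas-phase ones in both media; a difference of 1.0 kcal/mol or less is too close to call; above that, the lower reaction energy is the more negative or less positive one; only the medium changes; the reaction energies stay electronic and at B3LYP-D3(BJ)/def2-SVP.

For the reaction energy in the gas phase the calculation returns 16.1 kcal/mol for the 4-cyanophenyl member and 14.4 kcal/mol for the hydrogen member: the hydrogen member is lower in reaction energy by 1.7 kcal/mol.

The 4-cyanophenyl member's reaction energy in a conductor-like polarizable continuum model of toluene amounts to 16.9 kcal/mol, the hydrogen member's to 14.9 kcal/mol: the hydrogen member is lower in reaction energy by 2.0 kcal/mol.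

The hydrogen member's reaction energy less the 4-cyanophenyl member's equals the energy of an exchange on paper, in which the hydrogen member's reaction runs forwards and the 4-cyanophenyl member's backwards.

The 4-cyanophenyl member's reaction energy shifts by +0.8 kcal/mol between the gas phase and the conductor-like model of toluene; the hydrogen member's shifts by +0.5 kcal/mol: the difference goes from -1.7 kcal/mol to -2.0 kcal/mol, a change of 0.3 kcal/mol.

Within the class (240 counted pairs from 221 reactions), the median sizes are 0.3 kcal/mol for the shift of a reaction energy and 0.2 kcal/mol for the change of a difference; in eight pairs out of ten the change stays at 0.4 kcal/mol or less; 132 pairs can be ranked in the gas phase, and in the conductor-like model of toluene the ranking is unchanged in 125, reversed in none and lost, as too close, in 7; that count includes this pair.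

Looking ahead to the next pair of this class, estimate the difference in the conductor-like model of toluene by the one in the gas phase; eight times out of ten the two lie within 0.4 kcal/mol; the lower member stays the lower in 125 of 132 pairs that can be ranked; single reaction energies are shifted more, but less than twice as much: 0.3 kcal/mol against 0.2 kcal/mol in the median; agreement between the two settings is counted; the accuracy of the continuum model is a separate matter.

Held against that rule, this pair's difference changes by 0.3 kcal/mol, within the rule's 0.4 kcal/mol; the hydrogen member stays the lower member, in the gas phase and in the conductor-like model of toluene.

How often such an estimate holds was counted on some computed cases of the class; for further cases it may hold less often.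

A basis as small as def2-SVP describes oxidised sulfur poorly. The gas-phase reaction energies are better taken from ωB97M-V/def2-TZVP, which on the same geometries gives +9.6 kcal/mol for the 4-cyanophenyl member and +8.8 kcal/mol for the hydrogen member.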